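`N[CH2:5][C:8](=O)[N:9]=[C:6]=[O:7]`

Study note on one step, written out so I can pick it up again later. Start at C5: a methylene carbon with an amino group on it, joined to C8. C8 is a carbonyl carbon, and its other neighbour is N9. N9 carries the cumulated chain to C6 and O7, double bond next to double bond. Every reacting atom therefore sits in one unbroken run, C5, C8, N9, C6, O7, with the amino group standing on C5. Drawn out, the step is `N[CH2:5][C:8](=O)[N:9]=[C:6]=[O:7]>>[O+:7]#[C-:6].N[CH2:5][N:9]=[C:8]=O`.

Reading across the arrow, two bonds break and one forms. N9-C6 breaks, C5-C8 breaks, and C5-N9 forms in the same step. C8-N9 rises to a double bond, and C8 keeps its oxygen, so the fragment that stays has C5 on nitrogen and a new cumulated chain running through C8. C6-O7 rises to a triple bond as C6 and O7 leave as carbon monoxide, `[C-]#[O+]`, and the other product is `NCN=C=O`.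

The saddle point and the minima on both sides were optimised at B3LYP-D3(BJ)/def2-SVP in the gas phase. Every other level here is a single point on those geometries. Open questions: how high is this saddle point above the reactant end at each level, and how far apart do the levels put it? And how far apart do the two ends of the path lie?

For the bookkeeping, energies are given in electronic energy at B3LYP-D3(BJ)/def2-SVP in the gas phase, unless something else is named, and a barrier is counted from the minimum at the reactant end of the path.

Shifts are noted here ahead of the barriers. Staying on the same basis set, set against B3LYP-D3(BJ)/def2-SVP, B3LYP/def2-SVP//B3LYP-D3(BJ)/def2-SVP moves the barrier, counted from the minimum at the reactant end of the path, by 0.0 kcal/mol, which counts as about the same, both in electronic energy in the gas phase. Moving to another functional and another basis set, set against B3LYP-D3(BJ)/def2-SVP, M06-2X/def2-TZVP//B3LYP-D3(BJ)/def2-SVP raises the barrier, counted from the minimum at the reactant end of the path, by 3.9 kcal/mol, both in electronic energy in the gas phase. The remaining level also differs in functional and basis set, and here set against B3LYP-D3(BJ)/def2-SVP, ωB97M-V/def2-TZVP//B3LYP-D3(BJ)/def2-SVP raises the barrier, counted from the minimum at the reactant end of the path, by 5.3 kcal/mol, both in electronic energy in the gas phase.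

Now the barriers, in the same order of levels. The calculation starts from a 75.3 kcal/mol barrier in electronic energy above the minimum at the reactant end of the path at B3LYP-D3(BJ)/def2-SVP in the gas phase. Next stands a 75.4 kcal/mol barrier in electronic energy above the minimum at the reactant end of the path at B3LYP/def2-SVP//B3LYP-D3(BJ)/def2-SVP in the gas phase. Then comes a 79.2 kcal/mol barrier in electronic energy above the minimum at the reactant end of the path at M06-2X/def2-TZVP//B3LYP-D3(BJ)/def2-SVP in the gas phase. The closing entry is an 80.7 kcal/mol barrier in electronic energy above the minimum at the reactant end of the path at ωB97M-V/def2-TZVP//B3LYP-D3(BJ)/def2-SVP in the gas phase.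

Now the two ends of the path, same order again. The optimised minima give a reaction energy in electronic energy between the minima at the two ends of the path at B3LYP-D3(BJ)/def2-SVP in the gas phase that comes to 17.7 kcal/mol. Next stands a reaction energy in electronic energy between the minima at the two ends of the path at B3LYP/def2-SVP//B3LYP-D3(BJ)/def2-SVP in the gas phase that comes to 17.2 kcal/mol. Then comes a reaction energy in electronic energy between the minima at the two ends of the path at M06-2X/def2-TZVP//B3LYP-D3(BJ)/def2-SVP in the gas phase that comes to 11.9 kcal/mol. The closing entry is a reaction energy in electronic energy between the minima at the two ends of the path at ωB97M-V/def2-TZVP//B3LYP-D3(BJ)/def2-SVP in the gas phase that comes to 11.7 kcal/mol.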